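`CS[C:1](=[S:2])[O:8][c:7]1ccccc1-c1ccccc1Cl>>CS[C:1]([S:2][c:7]1ccccc1-c1ccccc1Cl)=[O:8]`

`CS[C:1](=[S:2])[O:8][c:7]1ccccc1-c1ccc(Br)cc1>>CS[C:1]([S:2][c:7]1ccccc1-c1ccc(Br)cc1)=[O:8]`

The two reactions drawn here belong to one class: read from left to right, each is a 1,3 shift of an aryl group from oxygen to sulfur in O-aryl thiono compounds.

The 2-chlorophenyl member and the 4-bromophenyl member share the same reacting end. Each starts from a central carbon, C1, that carries a methylthio group, a double bond to the sulfur S2 and a single bond to the oxygen O8. O8 is bonded in turn to C7, a carbon of a benzene ring, and this is the ring that migrates. In both reactions C7-S2 forms and C7-O8 breaks, in the same step. O8-C1 rises to a double bond and C1-S2 drops to a single bond. The methylthio group stays on C1.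

The one group that is changed is the aryl group on the ring carbon next to C7. It sits beside an atom that loses its bond to oxygen and gains one to sulfur, and the bond that joins the two rings stays intact. In the 2-chlorophenyl member this group is a phenyl ring with chlorine on the carbon right beside the ring-to-ring link. In the 4-bromophenyl member it is a phenyl ring with bromine on the carbon straight across the ring from that link. Neither halogen stands on a reacting atom.

Each product is a carbonyl compound: C1 holds the methylthio group, a double bond to O8 and a single bond to S2, and S2 carries the aryl ring through C7.

The level and the medium stay the same throughout: B3LYP-D3(BJ)/def2-SVP, in the gas phase; both kinds of energy are computed on one set of geometries, optimised at B3LYP-D3(BJ)/def2-SVP, with the harmonic frequencies from there; no lower barrier is named where the two lie within 1.0 kcal/mol; both members' barriers are counted from the reactant at its lowest located minimum; a free energy here means 298.15 K and an ideal gas at 1 atm for every molecule.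

The 2-chlorophenyl member's barrier stands at 42.0 kcal/mol and the 4-bromophenyl member's at 40.8 kcal/mol in electronic energy; the gap is 1.2 kcal/mol, and the lower barrier is the 4-bromophenyl member's.

In free energy the calculation gives 40.4 kcal/mol for the 2-chlorophenyl member and 39.4 kcal/mol for the 4-bromophenyl member; with 1.0 kcal/mol between the two, the barriers are too close to call.

The 2-chlorophenyl member's barrier moves by -1.6 kcal/mol from electronic energy to free energy, the 4-bromophenyl member's by -1.4 kcal/mol; the 4-bromophenyl member's barrier less the 2-chlorophenyl member's makes a gap of -1.2 kcal/mol before the change and of -1.0 kcal/mol after, a move of 0.2 kcal/mol.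

Among 160 counted pairs that 145 reactions of the class form, a gap moves by 0.3 kcal/mol in the median where a barrier moves by 1.4 kcal/mol (sizes alone), and by 0.5 kcal/mol or less in eight pairs of ten; 41 of the pairs have a gap that is called in electronic energy: in free energy the order is kept in 29 of these, turned round in none and too close to call in 12; this pair is among those counted.

For a further pair of this class, what the gap is in electronic energy serves as the estimate in free energy, and eight of ten stay within 0.5 kcal/mol of that; a barrier by itself moves by 1.4 kcal/mol in the median, at least twice as far as a gap (0.3 kcal/mol); these numbers leave aside how near the harmonic treatment comes to the truth.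

For this pair the gap's move is 0.2 kcal/mol: within the 0.5 kcal/mol that covers eight cases of ten; the order of the two is called in electronic energy and too close to call in free energy.

How often such an estimate holds was counted on some computed cases of the class; for further cases it may hold less often.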